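Consider the rearrangement `C[N:8]=[C:9]=[N:6][C:2](=O)O>>C[N:8]([C:9]#[N:6])[C:2](=O)O`, in which a carboxyl group changes its place between the two nitrogen atoms of one molecule. How high is the barrier, and what are the lengths of C2-N6 and N8-C2 at the transition state? Unless something else is named, an energy here is an electronic energy at B3LYP-D3/TZVP in the gas phase, and a barrier is counted from the reactant as the data set optimised it on its own. The energies are the RGD1 data set's own, at B3LYP-D3/TZVP; the set assigned the saddle point to this reaction with a trained classifier and reports no path followed from it at a DFT level; bond orders and charges are ours, at B3LYP-D3(BJ)/def2-SVP on the data set's geometries. The data set lists this step in the opposite direction: the side told here as the reactant is the one that it lists as the product, and the barrier told here is counted from the data set's own energies of the saddle point and of that side.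

What do the drawn structures say? In the reactant `C[N:8]=[C:9]=[N:6][C:2](=O)O` the atoms N8, C9 and N6 form a chain with two double bonds. N8 bears a methyl group, and N6 bears the carboxyl carbon C2. In the product `C[N:8]([C:9]#[N:6])[C:2](=O)O` the carboxyl carbon is bonded to N8, which keeps its methyl group, and C9 and N6 make up a cyano group on that same nitrogen.

Which bonds change? C2-N6 breaks. N8-C2 forms. Within the chain, N8-C9 drops to a single bond, while the remaining bond of the chain is drawn double in the reactant and triple in the product. No atom leaves the molecule, so the step is an isomerisation with one molecule on each side.

What kind of transition state does this ask for? C2 has to be within reach of both nitrogen atoms, and these are held apart only by C9. The reacting atoms C2, N6, C9 and N8 thus form a ring of four atoms.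

Where does C2 stand between the two nitrogen atoms? The saddle point shows 2.19 Å for C2-N6 and 2.19 Å for N8-C2 at the transition state.

Do equal distances mean equal bonding? Bond orders are Wiberg bond orders in the IAO basis and charges are IAO charges, at B3LYP-D3(BJ)/def2-SVP on the data set's geometries. The calculation gives C2-N6 with a bond order of 0.18 at the transition state and N8-C2 with a bond order of 0.20. On each bond's share of its own change: C2-N6 has made 85% of its change in bond order, and N8-C2 has made 15% of its change in bond order. For the pair as a whole, the two forming and breaking bonds have made 50% of their change in bond order on average.

What has become of the chain that closes the ring? The calculation gives N8-C9 with a bond order of 1.41 and C9-N6 with a bond order of 2.19.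

How is the charge spread over the carboxyl carbon and its two partners? The calculation finds a charge of 0.66 e on C2, with a charge of -0.39 e on N8 and a charge of -0.41 e on N6.

How high is the barrier for a carboxyl group held in this way? The calculation gives a barrier in electronic energy at B3LYP-D3/TZVP in the gas phase (above the reactant as the data set optimised it on its own) that comes to 70.9 kcal/mol.

How do the two sides compare in energy? The calculation gives a reaction energy of -4.2 kcal/mol in electronic energy at B3LYP-D3/TZVP in the gas phase (between the molecules of the two sides, each as the data set optimised it on its own).

And the way back? For the reverse reaction the calculation gives a reverse barrier in electronic energy at B3LYP-D3/TZVP in the gas phase (above the product as the data set optimised it on its own) that comes to 75.1 kcal/mol.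

In short: a barrier of 70.9 kcal/mol in electronic energy at B3LYP-D3/TZVP in the gas phase (above the reactant as the data set optimised it on its own); C2-N6 at 2.19 Å and N8-C2 at 2.19 Å at the transition state.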